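The forecaster could see the structures and the list of bonds that change, and it had no number from the calculation. The reaction as drawn is `c1cc(ccc1Cl)Sc1nc2c(cc(cc2)C)cc1[CH:7]=[O:1].[C@H]1([C:2](=O)[OH:3])[N:9](CCC1)[C:8]1=[CH:5]COCC1>>[OH:1][C@@H:7](c1cc2cc(C)ccc2nc1Sc1ccc(Cl)cc1)[C@@H:5]1COCC/[C:8]1=[N+:9]1/CCC[C@H]1[C:2]([O-:3])=O`. In kind, the step is an addition of a proline enamine to an aldehyde.

In the reactants, C7 is the aldehyde carbon and O1 its oxygen, on a quinoline ring that also bears a chlorophenylthio group on the neighbouring ring carbon. The second partner carries N9 of a five-membered proline ring on C8, and C8 is doubly bonded to C5 inside a six-membered ring that contains one oxygen. The carboxylic acid of the proline unit holds H3 on O3. Two bonds form, C7-C5 and O1-H3, and one breaks, H3-O3. C8-C5 drops to a single bond, N9-C8 becomes a double bond, and C7-O1 becomes a single bond. In the product, N9 carries a formal positive charge and O3 a formal negative charge.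

The forecaster pictured one cyclic transition state in which C5 attacks C7 while the acid passes H3 from O3 to O1. It reasoned that the aldehyde was a good electrophile on its electron-poor quinoline ring. The forecaster thought that C5 would be harder to approach than the reacting carbon of a simple aldehyde-derived enamine. It also thought that the ring oxygen would withdraw slightly by induction and lower the nucleophilicity of C5. The forecaster argued that charge separation would be poorly tolerated in the gas phase. It reasoned that the acid would have to stay closely engaged with O1 to neutralise the growing negative charge. The forecaster concluded that internal delivery of the proton would make the step feasible, and it inferred a barrier from these points. It reasoned that the product would not be strongly stabilised in the gas phase and that the transition state should be fairly late. It expected C7-C5 to have a length proper to such a late structure. The forecaster reasoned that formation of C7-C5 would raise the basicity of O1. H3 should be in flight between the two oxygens, nearer O3 or central, with H3-O3 clearly stretched from its normal length.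

A neural network potential named OrbMol v2 yielded the structures and energies. Numbers mean gas-phase electronic energy, measured from the partners' complex.

For the step as drawn, the calculation finds a barrier of 11.7 kcal/mol. The blind guess of 14.0 kcal/mol for the barrier lies 2.3 kcal/mol over the calculated value. The step as a whole comes out with a -0.7 kcal/mol reaction energy from one end of the path to the other. Only one starting arrangement and conformer of the partners was followed.

Now the carbon skeleton. The optimised saddle point has C7-C5 at 1.96 Å in the transition structure. The forecast of 1.95 Å for C7-C5 is 0.01 Å shorter than the calculated value. The product structure has C7-C5 of length 1.58 Å at the path's product end.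

GFN2-xTB gave the bond orders, of Wiberg's kind. The saddle point carries a bond order of 0.44 for C7-C5 in the transition structure. On the enamine side it shows a bond order of 1.31 for C8-C5 and a bond order of 1.40 for N9-C8. The two carbon-oxygen bonds show a bond order of 1.41 for C7-O1 and a bond order of 1.24 for O3-C2. The two bonds to H3 carry a bond order of 0.19 for O1-H3 and a bond order of 0.64 for H3-O3.

Next, the place of the proton. H3-O3 at the saddle point, 1.05 Å, is shorter than O1-H3, 1.44 Å. The product structure has O1-H3 measuring 1.00 Å at the product end of the path. The acid of the reactants has H3-O3 measuring 0.98 Å at the start of the path, set beside H3-O3 at 1.05 Å at the transition state. The guess of 1.20 Å for H3-O3 is 0.15 Å longer than the calculated value. The potential aims to copy ωB97M-V with def2-TZVPD. A shift fitted to DFT on related steps lowered the energy of the saddle point by three tenths of a kcal/mol. Electronic energies hold no zero-point energy, while a hydrogen moves in this step.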